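`C[C@@H:5]1[CH:3]=[C:2](c2ccccn2)[CH2:8][S:9]1(=O)=O`

A: Start with the ring as drawn. It has five atoms. S9 carries two oxygens and sits between C5 and C8. C5 bears a methyl group and one hydrogen, while C8 is a bare methylene. The pyridyl group sits on C2, which is joined to C8 on one side and to C3 on the other. C3 carries one hydrogen and links C2 to C5.

B: Write the step out, so that we can see both sides.

A: `C[C@@H:5]1[CH:3]=[C:2](c2ccccn2)[CH2:8][S:9]1(=O)=O>>C/[CH:5]=[CH:3]/[C:2](c1ccccn1)=[CH2:8].O=[S:9]=O`

B: What do you call that?

A: As drawn, from left to right, this step is a cheletropic loss of sulfur dioxide from a 3-sulfolene to a diene.

B: Then go through the bonds. Which ones change?

A: C5-S9 and C8-S9 break, and S9 leaves with its two oxygens as sulfur dioxide. C5-C3 rises to a double bond, and so does C2-C8. C3-C2 drops to a single bond. The four carbons C5, C3, C2 and C8 end up as one chain, with the pyridyl group still on C2.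

B: Suppose we had only these structures. What did the forecaster make of the overall course?

A: The forecaster reasoned that nothing beyond these bonds would reorganize, so the path should run in one stage through a single transition state.

B: Would the two carbon-sulfur bonds behave alike in that picture?

A: The forecaster argued that they would differ. It reasoned that the methyl group would stabilize radical or cation character developing at C5, and that the bare methylene at C8 would bear such character less well. C5-S9 should therefore change before C8-S9.

B: And the position of the transition state along the way?

A: The forecaster assumed that the free diene with sulfur dioxide would lie above the ring in electronic energy, so the transition state should look like the products and come late.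

B: What about its height?

A: The forecaster reasoned from the barrier of the unsubstituted parent ring, and it judged that the methyl and pyridyl groups would lower that barrier slightly. It thought that the pyridyl group would stabilize the delocalized transition state.

B: Good. Now let us walk the path. On what terms do we read it?

A: The level is B3LYP-D3(BJ)/def2-SVP in the gas phase and the energies are given in electronic energy, unless something else is named; a barrier is counted from the minimum at the reactant end of the path. Bond orders are Wiberg bond orders in the IAO basis.

B: Where do we begin, and what do we watch?

A: We watch the distances from S9 to its two carbon neighbours, C5 and C8, along with the bond orders that go with them. At 3% of the stretch of the path in which the bonds change the electronic energy at B3LYP-D3(BJ)/def2-SVP in the gas phase is 5.8 kcal/mol above the minimum at the reactant end of the path, with C5-S9 at 1.91 Å (bond order 0.67), C8-S9 at 1.85 Å (0.72).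

B: Stay with those same two bonds and go on to the middle of the stretch.

A: At 50% of that stretch the energy is 19.3 kcal/mol, with C5-S9 at 2.41 Å (bond order 0.32), C8-S9 at 2.04 Å (0.54). The point at 50% of that stretch is not the path's end: its energy stands 15.9 kcal/mol above the minimum at the product end of the path. The calculation reports a reaction energy in electronic energy between the minima at the two ends of the path at B3LYP-D3(BJ)/def2-SVP in the gas phase that comes to 3.4 kcal/mol.

B: Where on this stretch does the transition state lie?

A: The transition state comes at 57% of the stretch of the path in which the bonds change. The blind forecast that the transition state would be late does not hold: judged by how far the bond changes have come, the transition state is central.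

B: How high is that saddle point?

A: The climb comes out as a barrier of 19.8 kcal/mol in electronic energy above the minimum at the reactant end of the path at B3LYP-D3(BJ)/def2-SVP in the gas phase. Beside it stands a barrier of 33.6 kcal/mol in electronic energy above the minimum at the reactant end of the path at ωB97M-V/def2-TZVP//B3LYP-D3(BJ)/def2-SVP in the gas phase. For the height, the blind forecast of 32.0 kcal/mol for the barrier in electronic energy above the minimum at the reactant end of the path at B3LYP-D3(BJ)/def2-SVP in the gas phase was 12.2 kcal/mol too high.

B: Do C5-S9 and C8-S9 change together, or one after the other?

A: Each of the two bonds can be tracked through the stretch on its own. C5-S9 reaches half of its change at 47% of the stretch of the path in which the bonds change. C8-S9 reaches half of its change at 62% of that stretch. The saddle point itself adds one more comparison: C5-S9 is further along than C8-S9 at the transition state. On the sequence of the two bonds, the blind forecast that C5-S9 would change before C8-S9 along the path has the numbers leaning in its favour: they put C5-S9 ahead, though not by enough on every measure for a firm call.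

B: What shape does the whole path take, then?

A: The forecast that the path would run in one stage does not hold: the path runs in two stages through a single transition state, with no minimum between them. This step's reaction energy is better taken from ωB97M-V/def2-TZVP, which on the same geometries gives +15.6 kcal/mol.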